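Good morning, everyone; put this reaction in front of you: `CC1=C(CCC(=O)OCO/[N+:3]([O-:8])=[N:1]/N2CCOCC2)C(=O)c2c([O-])cccc2C1=O.C[CH2:7][Br:4]>>CC1=C(CCC(=O)OCO/[N+:3]([O:8][CH2:7]C)=[N:1]/N2CCOCC2)C(=O)c2c([O-])cccc2C1=O.[Br-:4]`. Now look at the labelled atoms. O8 carries a formal negative charge and sits on N3, which carries a formal positive charge. N3 is double-bonded to N1, and N1 bears the nitrogen of a six-membered ring that also holds an oxygen. The remaining substituent on N3 is an oxygen of the chain that runs, through one methylene, an ester group and two more methylenes, to the quinone. A second formally anionic oxygen stands on the fused benzene ring, and it is drawn the same on both sides. What sits on C7? A methyl group, two hydrogens and Br4. And what changes between the two sides? O8-C7 forms and C7-Br4 breaks, and bromide leaves as an ion.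

In kind, the step is a displacement of halide from an alkyl halide by an anion.

How high is the barrier of this step? And when several numbers belong to one saddle point, which of them do you quote? Here is the convention: the scale is gas-phase electronic energy, and a barrier counts from the separated molecules, save where noted. The source of geometries and energies is the neural network potential OrbMol v2. How high, then? On that convention you have a barrier of 19.3 kcal/mol above the separated molecules, in electronic energy. Only one starting conformer was followed.

Now leave the bare electronic energy. What comes next? Free energy, with low modes after Grimme. That treatment places each vibration between an oscillator and a free rotor, closer to the rotor the softer the vibration. In this kind of energy the step has a barrier of 32.6 kcal/mol above the separated molecules, in free energy (298 K, 1 atm, low modes after Grimme). The barrier, counted from the separated molecules, rises by 13.3 kcal/mol when free energy takes the place of electronic energy. Most of that rise is the price of joining two freely moving molecules into one.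

Next, the zero. Must it be the separated molecules? Two partners give you a second place to count from, the pair that they form. That choice gives a barrier of 29.1 kcal/mol above the complex of the two partners, in electronic energy. Counted from the complex of the two partners the barrier in electronic energy is 9.8 kcal/mol higher than counted from the separated molecules. In free energy the same saddle point stands at a barrier of 29.4 kcal/mol above the complex of the two partners, in free energy. The potential was fitted to reproduce ωB97M-V/def2-TZVPD.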